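Two bonds have to be made in `CN(C)C(=O)[CH:9]=[N+:7]=[N-:3].c1coc([C:4]#[CH:8])n1>>CN(C)C(=O)[C@@H:9]1[N:7]=[N:3][C:4](c2ncco2)=[CH:8]1`: C9-C8 and N3-C4. No bond breaks as drawn. C9-N7 drops to a single bond, and the triple bond C8-C4 ends up as a double bond. Five atoms, C9, N7, N3, C4 and C8, end up in one ring, with the dimethylamide group on C9 and the oxazole ring on C4. As drawn, from left to right, this step is a 1,3-dipolar cycloaddition of a diazo compound to an alkyne.

A synthetic chemist wants one number for the climb to the saddle point. Which kind of energy should that number be, and where does the count start? How far apart do the answers lie?

Unless something else is named, an energy here is an electronic energy at ωB97M-V/def2-TZVP on geometries from B3LYP-D3(BJ)/def2-SVP in the gas phase, and a barrier is counted from the separated molecules. On that footing the step faces a barrier in electronic energy above the separated molecules at ωB97M-V/def2-TZVP//B3LYP-D3(BJ)/def2-SVP in the gas phase that comes to 18.4 kcal/mol. That figure is the bare one, and the other terms come in one at a time. Zero-point energy is the vibrational energy that a molecule keeps even in its lowest state. With it included, the step faces a barrier in electronic energy with zero-point energy above the separated molecules at ωB97M-V/def2-TZVP//B3LYP-D3(BJ)/def2-SVP in the gas phase that comes to 19.4 kcal/mol. Enthalpy comes next, with a barrier in enthalpy above the separated molecules at ωB97M-V/def2-TZVP//B3LYP-D3(BJ)/def2-SVP in the gas phase that comes to 19.0 kcal/mol. Going from electronic energy to enthalpy at B3LYP-D3(BJ)/def2-SVP in the gas phase moves the barrier, counted from the separated molecules, by 0.6 kcal/mol, which counts as about the same.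

Free energy is the next stop, with a barrier in free energy (harmonic, 1 atm) above the separated molecules at ωB97M-V/def2-TZVP//B3LYP-D3(BJ)/def2-SVP in the gas phase that comes to 31.3 kcal/mol. Going from electronic energy to free energy (harmonic, 1 atm) at B3LYP-D3(BJ)/def2-SVP in the gas phase raises the barrier, counted from the separated molecules, by 12.9 kcal/mol. A different treatment of the low modes leaves the step with a barrier in free energy (low modes after Grimme, 1 atm) above the separated molecules at ωB97M-V/def2-TZVP//B3LYP-D3(BJ)/def2-SVP in the gas phase that comes to 32.9 kcal/mol. A change of standard state gives a barrier in free energy (low modes after Grimme, 1 M) above the separated molecules at ωB97M-V/def2-TZVP//B3LYP-D3(BJ)/def2-SVP in the gas phase that comes to 31.0 kcal/mol. Harmonic modes at that same standard state show a barrier in free energy (harmonic, 1 M) above the separated molecules at ωB97M-V/def2-TZVP//B3LYP-D3(BJ)/def2-SVP in the gas phase that comes to 29.4 kcal/mol.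

Up to here the count has started from the separated molecules. Where else can it start? The two partners also form a complex at the reactant end of the path, and that minimum is a zero of its own. From there the step faces a barrier in electronic energy above the complex of the two partners at ωB97M-V/def2-TZVP//B3LYP-D3(BJ)/def2-SVP in the gas phase that comes to 23.1 kcal/mol. The same zero, with the low modes treated as before, gives a barrier in free energy (low modes after Grimme, 1 atm) above the complex of the two partners at ωB97M-V/def2-TZVP//B3LYP-D3(BJ)/def2-SVP in the gas phase that comes to 23.9 kcal/mol.

Where does the step lead? The path closes on a reaction energy of -42.2 kcal/mol in electronic energy between the minima at the two ends of the path at B3LYP-D3(BJ)/def2-SVP in the gas phase. The step shows a reaction energy of -47.4 kcal/mol in electronic energy between the minima at the two ends of the path at ωB97M-V/def2-TZVP//B3LYP-D3(BJ)/def2-SVP in the gas phase.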